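`F/[CH:7]=[CH:5]/[CH:8]=[CH:4]/COC[CH:3]=[CH2:6]`

The bonds to be made are C4-C3 and C7-C6, in the step `F/[CH:7]=[CH:5]/[CH:8]=[CH:4]/COC[CH:3]=[CH2:6]>>F[C@@H:7]1[CH2:6][C@H:3]2COC[C@@H:4]2[CH:8]=[CH:5]1`. No bond has to break outright. C4-C8, C5-C7 and C3-C6 each drop to a single bond, and C8-C5 rises to a double bond.

As drawn, from left to right, this step is an intramolecular Diels-Alder reaction.

What do the new bonds build? C4 and C3 are already linked through a tether of a methylene group, an oxygen and a second methylene group, so C4-C3 closes a five-membered ring that holds the oxygen. C7-C6 then closes a six-membered ring of carbon atoms, which keeps the fluorine on C7 and its remaining double bond at C8-C5. The two rings share C4-C3.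

Where do the structures come from? The saddle point and the minima on both sides were optimised at B3LYP-D3(BJ)/def2-SVP in the gas phase. At that saddle point the ring fusion is trans. Every other level here is a single point on those same structures.

How far does the barrier differ from level to level, and how far does the reaction energy? For what comes now, unless the sentence names something else, read every energy as electronic energy at B3LYP-D3(BJ)/def2-SVP in the gas phase and every barrier as measured from the reactant at its lowest located minimum.

What does a change of basis set do to the barrier? From B3LYP-D3(BJ)/def2-SVP to B3LYP-D3(BJ)/6-31G(d)//B3LYP-D3(BJ)/def2-SVP the barrier, counted from the reactant at its lowest located minimum, moves by 0.8 kcal/mol: the two values count as about the same; both barriers are in electronic energy in the gas phase.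

What of the level that keeps that basis set and also leaves out the dispersion term? From B3LYP-D3(BJ)/def2-SVP to B3LYP/6-31G(d)//B3LYP-D3(BJ)/def2-SVP the barrier, counted from the reactant at its lowest located minimum, rises by 5.2 kcal/mol; both barriers are in electronic energy in the gas phase.

What of another functional on the original basis set? From B3LYP-D3(BJ)/def2-SVP to ωB97X-D/def2-SVP//B3LYP-D3(BJ)/def2-SVP the barrier, counted from the reactant at its lowest located minimum, rises by 3.3 kcal/mol; both barriers are in electronic energy in the gas phase.

How high, then, is the barrier on each level, taken in the same order? The reactant faces a 22.4 kcal/mol barrier in electronic energy above the reactant at its lowest located minimum at B3LYP-D3(BJ)/def2-SVP in the gas phase. The change of basis set brings a 21.6 kcal/mol barrier in electronic energy above the reactant at its lowest located minimum at B3LYP-D3(BJ)/6-31G(d)//B3LYP-D3(BJ)/def2-SVP in the gas phase. The level that also leaves out the dispersion term brings a 27.6 kcal/mol barrier in electronic energy above the reactant at its lowest located minimum at B3LYP/6-31G(d)//B3LYP-D3(BJ)/def2-SVP in the gas phase. The remaining level, with its other functional, brings a 25.7 kcal/mol barrier in electronic energy above the reactant at its lowest located minimum at ωB97X-D/def2-SVP//B3LYP-D3(BJ)/def2-SVP in the gas phase.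

What separates the two ends of the step, the open chain and the two fused rings? The structures as optimised have a reaction energy of -33.5 kcal/mol in electronic energy between the reactant and the product, each at its lowest located minimum at B3LYP-D3(BJ)/def2-SVP in the gas phase. The change of basis set brings a reaction energy of -34.5 kcal/mol in electronic energy between the reactant and the product, each at its lowest located minimum at B3LYP-D3(BJ)/6-31G(d)//B3LYP-D3(BJ)/def2-SVP in the gas phase. Leaving out the dispersion term as well brings a reaction energy of -29.9 kcal/mol in electronic energy between the reactant and the product, each at its lowest located minimum at B3LYP/6-31G(d)//B3LYP-D3(BJ)/def2-SVP in the gas phase. The other functional brings a reaction energy of -41.5 kcal/mol in electronic energy between the reactant and the product, each at its lowest located minimum at ωB97X-D/def2-SVP//B3LYP-D3(BJ)/def2-SVP in the gas phase.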